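Student: Looking only at the drawing, how do I think my way through this step, `C[C:6]#[N+:2][S-:1].FC(F)(F)[N:3]=[CH2:9]>>C[C:6]1=[N:2][S:1][N:3](C(F)(F)F)[CH2:9]1`?

Tutor: Begin with what sits on and next to the reacting atoms. Partner A is `C[C:6]#[N+:2][S-:1]`, which bears S1, N2 and C6, and partner B is `[CH2:9]=[N:3]C(F)(F)F`, which bears N3 and C9. In partner A a methyl group sits on C6, C6 is triple-bonded to N2, N2 carries a formal positive charge, and S1 at the other end carries a formal negative charge. In partner B a trifluoromethyl group sits on N3, and N3 is double-bonded to C9, a methylene end with only hydrogens on it. The step drawn here, read from left to right, is a 1,3-dipolar cycloaddition of a nitrile sulfide to an imine. This way round is computed here as a rival to the other one; whether partners of these two kinds take it in an experiment is not said here.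

Now compare the two sides of the arrow. C6-C9 forms and S1-N3 forms. C9-N3 drops to a single bond. C6-N2 is drawn triple on the left and double on the right. The product is drawn with a five-membered ring that holds one sulfur, two nitrogens and two carbons. That leaves you with some open questions. Do the new bonds appear in a single stage? How long are they at the saddle point, and how far has each come there? Which partner gives electrons on the way? How high is the climb, and where does the step end?

Take the path itself. The path has a single stage. At the saddle point, which has a single imaginary frequency of 355i cm-1, the optimised structure shows C6-C9 at 2.08 Å and S1-N3 at 2.67 Å at the transition state. The product end of the path has C6-C9 at 1.53 Å at the product end of the path and S1-N3 at 1.77 Å.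

How far has each bond come? The bond orders are of Wiberg's kind, in the IAO basis and the charges are IAO charges, at B3LYP-D3(BJ)/def2-SVP. The saddle point carries a bond order of 0.37 for C6-C9 at the transition state and a bond order of 0.24 for S1-N3. Counted as progress, C6-C9 has made 37% of its change in bond order, and S1-N3 has made 24% of its change in bond order. The two forming bonds have made 31% of their change in bond order on average, and this is an early transition state. In the motion across the saddle point, C6-C9 makes up 86% of the stretching of the two forming bonds in the imaginary mode, and S1-N3 makes up 14% of the stretching of the two forming bonds in the imaginary mode.

Which partner gives electrons? At the saddle point, partner A has given up 0.20 e of charge at the transition state, and partner B has taken up 0.20 e of charge at the transition state. Turning to the frontier orbitals of the two molecules, the gap from the HOMO of partner A to the LUMO of partner B at B3LYP-D3(BJ)/def2-SVP, 4.0 eV, is smaller than the gap from the HOMO of partner B to the LUMO of partner A at B3LYP-D3(BJ)/def2-SVP, 8.2 eV.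

Now the climb. The level is ωB97M-V/def2-TZVP//B3LYP-D3(BJ)/def2-SVP in the gas phase and the energies are given in electronic energy with zero-point energy, unless something else is named; a barrier is counted from the complex of the two partners. The calculation puts this step at a 19.4 kcal/mol barrier in electronic energy with zero-point energy above the complex of the two partners at ωB97M-V/def2-TZVP//B3LYP-D3(BJ)/def2-SVP in the gas phase. And for the end of the step, the path closes with a reaction energy in electronic energy with zero-point energy between the minima at the two ends of the path at ωB97M-V/def2-TZVP//B3LYP-D3(BJ)/def2-SVP in the gas phase that comes to -29.7 kcal/mol.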